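In `C[S@@:2]([S:4][CH3:6])=[O:1]>>[CH2:6]=[S:4].C[S:2][OH:1]`, H6-O1 has to form, while H6-C6 and S4-S2 have to break. As drawn, from left to right, this step is a syn elimination of a thiosulfinate over five centres, giving a thiocarbonyl compound and a sulfenic acid. The reactant `C[S@@:2]([S:4][CH3:6])=[O:1]` holds two sulfur atoms joined by a single bond. S2 is a stereocentre bearing a methyl group, the doubly bonded O1 and S4. S4 is divalent, bonded to S2 and to the methyl carbon C6, and one of the three hydrogens on C6 is H6. Along the drawn bonds, H6 is linked to O1 through C6, S4 and S2, and at the saddle point these reacting atoms form a ring of five atoms. In `[CH2:6]=[S:4]`, C6-S4 rises to a double bond, and C6 now bears two hydrogens. In `C[S:2][OH:1]`, S2-O1 drops to a single bond, O1 now bears the former H6, and S2 now bears the methyl group and O1 alone. Both barriers count from the reactant at its lowest located minimum, at B3LYP-D3(BJ)/def2-SVP, with geometries and harmonic frequencies of that level, as an ideal gas at 298.15 K and 1 atm; in this class one molecule passes through the saddle point. The Gibbs free energy of activation is the electronic barrier plus the changes in zero-point energy and thermal enthalpy, plus the entropy term, which is minus the temperature times the change in entropy. This step has an electronic barrier of 17.1 kcal/mol; in free energy it stands at 14.2 kcal/mol: a correction of -2.9 kcal/mol. The class is counted over 32 steps: their median correction is -3.3 kcal/mol, and four in five of them fall between -3.8 kcal/mol and -2.8 kcal/mol; the step told here lies inside that range. An estimate for a further step of the class: its electronic barrier with 3.3 kcal/mol taken off, give or take 0.5 kcal/mol; at least four counted steps in five bear that out. For this step the median correction gives 13.8 kcal/mol, the computed barrier 14.2 kcal/mol: a gap of 0.4 kcal/mol, inside the margin. The def2-SVP basis is too small for the bonds of oxidised sulfur. This step's electronic barrier is better taken from ωB97M-V/def2-TZVP, which on the same geometries gives 28.3 kcal/mol.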